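In `C=[C:7](/[C:6](N)=[N:3]/N)[CH2:9]C>>C=[C:7]=[C:6](N)[N:3](N)[CH2:9]C`, C9-N3 forms. In the same step, C9-C7 breaks. In this step a carbon-nitrogen bond forms, a carbon-carbon bond breaks, a carbon-carbon single bond becomes a double bond and a carbon-nitrogen double bond becomes a single bond; the steps of its class, steps that start from one molecule, taken from a public data set and computed anew, all share this pattern of bonds between the same elements. The sorting looks at the changing bonds and at which of them share an atom, at nothing beyond in the molecule; the members hold up to 10 non-hydrogen atoms.

Now the drawing, for my own later use. The reactant is an open chain with no ring anywhere, and no atom carries a formal charge. C7 has three neighbours and no hydrogen: a terminal methylene through a double bond, C6 through a single bond, and C9 through a single bond. C9 is a methylene carbon with a methyl group on it: the branch on C7 is an ethyl group. C6 holds an amino group and is double-bonded to N3. N3 carries a second amino group, nitrogen bonded to nitrogen, and has no further substituent. Along the chain, C9 and N3 are three bonds apart, by way of C7 and C6. At the saddle point the reacting atoms C9, C7, C6 and N3 form a ring of four atoms. C6-C7 rises to a double bond and C6-N3 drops to a single bond. In the product C7 stands between two double bonds, as the middle carbon of an allene, and N3 has three single bonds, to C6, to its amino group and to the ethyl group through C9.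

The two barriers are taken from the minimum at the reactant end of the path; one level serves throughout, B3LYP-D3(BJ)/def2-SVP in the gas phase, for geometries and harmonic frequencies too; in this class one molecule passes through the saddle point. A barrier with zero-point energy is the electronic barrier plus the change in the energy that vibrations retain at absolute zero. This step has an electronic barrier of 94.4 kcal/mol; with zero-point energy it stands at 90.9 kcal/mol: a correction of -3.5 kcal/mol. In the 281 steps counted for this class the median correction is -2.1 kcal/mol, four in five from -3.2 kcal/mol to -1.4 kcal/mol; this step's correction lies under that range. For a further step of the class: its electronic barrier less 2.1 kcal/mol, margin 1.1 kcal/mol: enough in at least four of five counted steps. Tried on this step: 94.4 kcal/mol with 2.1 kcal/mol taken off comes to 92.3 kcal/mol; the calculation gives 90.9 kcal/mol: 1.4 kcal/mol off, outside the margin.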